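Question: follow the ring closure `C/[C:8](CC(O)O)=[NH+:3]\[O-:2]>>C[C:8]1(CC(O)O)[O:2][NH:3]1` along its computed path and say where the transition state lies and what the barrier is.

Begin at the reactant end, with every bond still as drawn. The reactant `C/[C:8](CC(O)O)=[NH+:3]\[O-:2]` has a carbon atom, C8, that carries a methyl group and a methylene group; the methylene group leads on to a carbon with two hydroxyl groups. C8 is drawn with a double bond to N3. N3 bears one hydrogen and a formal positive charge, and it is bonded to O2, which bears the formal negative charge. O2 and C8 are both neighbours of N3 and have no bond to each other.

The product `C[C:8]1(CC(O)O)[O:2][NH:3]1` holds the same side chains on C8, and the formal charges are gone. The new bond is C8-O2. C8-N3 drops to a single bond. C8, N3 and O2 are now each joined to the other two, so the drawn product contains a ring of three atoms. The hydrogen on N3 stays where it is, and the two hydroxyl groups take no part.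

Only one bond forms, and it is the one to follow. What remains open? How long is C8-O2 at the top of the path, and how much bond is there already? Where in the course of the bond changes does the top come? How high is it? Does the path run through in one go?

Two conventions come first. For the bonding, bond orders are Wiberg bond orders in the IAO basis and charges are IAO charges. For the energies, the level is B3LYP-D3(BJ)/def2-SVP in the gas phase and the energies are given in electronic energy, unless something else is named; a barrier is counted from the minimum at the reactant end of the path.

Look at the distance between the oxygen and the carbon near the start of the stretch, where the three reacting atoms make up the ring of the saddle point. In the calculation, 2% into the stretch of the path in which the bonds change, the electronic energy at B3LYP-D3(BJ)/def2-SVP in the gas phase stands at 52.3 kcal/mol above the minimum at the reactant end of the path; C8-O2 is 2.03 Å long (bond order 0.40). As for the place of the top, the transition state comes at 2% of the stretch of the path in which the bonds change. Judged by how far the bond changes have come, the transition state is early.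

The next thing to watch is the same contact further toward the product end, with the bond order beside the length. Around the middle of the stretch, 49% into the stretch of the path in which the bonds change, the electronic energy at B3LYP-D3(BJ)/def2-SVP in the gas phase stands at 40.4 kcal/mol above the minimum at the reactant end of the path; C8-O2 is 1.78 Å long (bond order 0.72). The closing bond has a mark of its own on this scale: C8-O2 is half changed at 34% of the stretch of the path in which the bonds change.

On the form of the profile, the path has a single stage.

There remains the height. The closure of the ring has a barrier of 52.3 kcal/mol in electronic energy above the minimum at the reactant end of the path at B3LYP-D3(BJ)/def2-SVP in the gas phase. On the same geometries, the second level assigns the step a barrier of 47.8 kcal/mol in electronic energy above the minimum at the reactant end of the path at ωB97M-V/def2-TZVP//B3LYP-D3(BJ)/def2-SVP in the gas phase.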